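An aryl ring with a methoxy group para to its point of attachment sits on one reacting carbon, and a small ring holds the other two reacting carbons: `COc1ccc([C:5]#[N+:1][O-:8])cc1.C1[CH:3]=[CH:4]1>>COc1ccc([C:5]2=[N:1][O:8][C@H:4]3C[C@@H:3]23)cc1`. The step drawn here, read from left to right, is a 1,3-dipolar cycloaddition of a nitrile oxide to an alkene. The nitrile oxide carbon C5 carries the para-methoxyphenyl ring and is triple-bonded to N1, which bears the positive formal charge; N1 in turn holds O8, which bears the negative one. The alkene is cyclopropene: C3 and C4 are joined by the double bond, each carries one hydrogen, and one methylene carbon bridges them to close a three-membered ring. C5-C3 forms, and O8-C4 forms. C3-C4 drops to a single bond, and C5-N1 drops to a double bond. The product carries no formal charges. Its new five-membered ring runs through C5, N1, O8, C4 and C3, and it shares C3-C4 with the three-membered ring. Both C3 and C4 are stereocentres in the product, and the drawing fixes their configuration. Every structure stays as optimised in the gas phase; a solvent model changes the energy alone; all barriers rest on electronic energies from B3LYP-D3(BJ)/def2-SVP; a barrier is counted from the separated molecules. In the gas phase this step's barrier is 5.6 kcal/mol; in a conductor-like polarizable continuum model of acetonitrile it is 6.9 kcal/mol: the change of medium shifts the barrier by +1.3 kcal/mol. Across the 1,540 steps counted in this class, the shift of the barrier has +1.6 kcal/mol as its median and +0.8 kcal/mol to +3.0 kcal/mol as the span of eight in ten; this step belongs to those counted and lies within that span. For a further step that belongs to this class, its barrier in the gas phase plus 1.6 kcal/mol stands for the one in the conductor-like model of acetonitrile, in most cases within 1.4 kcal/mol, the farthest that the span runs from its median; the margin speaks of the shift alone and leaves open whether the continuum model is right; with 1.4 kcal/mol of margin on 1.6 kcal/mol, eight cases of ten share the sign of the shift, while its size runs from +0.8 kcal/mol to +3.0 kcal/mol. With this step's own numbers the rule reads 5.6 kcal/mol plus 1.6 kcal/mol, or 7.2 kcal/mol; computed in the conductor-like model of acetonitrile, the barrier is 6.9 kcal/mol; the two lie 0.3 kcal/mol apart, inside the margin; had nothing been added, 1.3 kcal/mol would lie between the two.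

How often such an estimate holds was counted on some computed cases of the class; for further cases it may hold less often.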